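How does the isocyanide group on this chlorinated biaryl change its point of attachment, and what does the path of that change look like?

The reaction as drawn is `Clc1ccc(-c2cc[c:6]([N+:1]#[C-:8])cc2)cc1>>Clc1ccc(-c2cc[c:6]([C:8]#[N:1])cc2)cc1`. On the left, C6 is a carbon of a benzene ring, and a second benzene ring is attached para to C6. That second ring bears a chlorine para to the link between the rings. C6 holds N1, which carries a formal positive charge, and N1 is triple-bonded to the terminal atom C8, which carries a formal negative charge. On the right, C6 holds C8, C8 is triple-bonded to the terminal atom N1, and neither atom carries a formal charge. N1 and C8 are thus bonded to each other on both sides of the arrow and trade places relative to the ring. The chlorine and the link between the rings stand as they did.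

The step drawn here, read from left to right, is a rearrangement of an isocyanide to a nitrile.

Two bonds must change: C6-C8 forms and C6-N1 breaks. Both have C6 at one end, so C6 is the atom to keep in view throughout. By bond order is meant the Wiberg bond order in the IAO basis.

Four questions arise from the drawing. How high is the top of the path? Where on the path does the transition state stand? At what point does each of the two bonds reach its midway mark? In how many stages does the path run?

Heights along the path need a common footing: energies are given in electronic energy at B3LYP-D3(BJ)/def2-SVP in the gas phase, unless something else is named, and a barrier is counted from the minimum at the reactant end of the path.

The atoms to watch are C6, C8 and N1. 23% into the stretch of the path in which the bonds change, the electronic energy at B3LYP-D3(BJ)/def2-SVP in the gas phase stands at 30.7 kcal/mol above the minimum at the reactant end of the path; C6-C8 is 2.05 Å long (bond order 0.18), C6-N1 is 1.48 Å long (0.87).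

Next comes the top of the path. The calculation gives a barrier in electronic energy above the minimum at the reactant end of the path at B3LYP-D3(BJ)/def2-SVP in the gas phase that comes to 42.0 kcal/mol. Right beside it stands a barrier in electronic energy above the minimum at the reactant end of the path at ωB97M-V/def2-TZVP//B3LYP-D3(BJ)/def2-SVP in the gas phase that comes to 37.2 kcal/mol.

Where does this top stand on the path? The transition state lies at 63% of the stretch of the path in which the bonds change. Judged by how far the bond changes have come, the transition state is late.

Now the two bonds, each taken by its own midway mark. C6-C8 is half changed at 53% of the stretch of the path in which the bonds change, and C6-N1 is half changed at 57% of that stretch.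

The question of stages remains. The path runs in one stage.

The place to look at next lies beyond the top, on the side of the path toward the drawn product, with the same two bonds at C6 in view. 98% into the stretch of the path in which the bonds change, the electronic energy at B3LYP-D3(BJ)/def2-SVP in the gas phase stands at 21.9 kcal/mol above the minimum at the reactant end of the path; C6-C8 is 1.48 Å long (bond order 1.00), C6-N1 is 2.21 Å long (0.05). At 98% of that stretch the path is not yet at its end: the energy there lies 41.2 kcal/mol above the minimum at the product end of the path. The step comes with a -19.3 kcal/mol reaction energy in electronic energy between the minima at the two ends of the path at B3LYP-D3(BJ)/def2-SVP in the gas phase.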